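Which bonds does this step make and break, between which atoms, and what does each molecule become? In the cyclohexadiene `c1ccc([C:10]2=[CH:2][CH:5]=[CH:9][CH2:8][CH2:11]2)nc1`, the ring carbon C11 stands next to C10, which bears a pyridine ring joined through the carbon beside its nitrogen. C11 and its ring neighbour C8 are methylene carbons, with H11 on C11 and H8 on C8. The alkyne `Cl[C:6]#[CH:7]` is chloroacetylene, with chlorine on C6 and hydrogen on C7. The right side holds `c1ccc(-[c:10]2[cH:11][cH:8][cH:9][cH:5][cH:2]2)nc1`, a phenylpyridine, and `Cl[CH:6]=[CH2:7]`, chloroethene. As drawn, from left to right, this step is a transfer of two hydrogens from a cyclohexadiene to an alkyne, drawn as one step. The new bonds are H8-C7 and H11-C6, and the bonds that are gone are H8-C8 and C11-H11. H8 passes from C8 to C7, the alkyne carbon that bears hydrogen, and H11 passes from C11 to C6, the alkyne carbon that bears chlorine. C7 ends as the methylene end of chloroethene, and C6 carries chlorine and the former H11. The triple bond C7-C6 becomes the double bond of chloroethene. In the carbon ring, C8 and C11 each carry one hydrogen on the product side. C8-C11, C8-C9, C11-C10 and C2-C5, drawn single on the left, gain double-bond character in the benzene ring of the product, and C10-C2 and C5-C9, drawn double on the left, lose part of theirs. The pyridine ring stands on that benzene ring at C10, whose ring neighbours are C11 and C2. By reaction energy is meant the difference between the separate, relaxed molecules of the two sides; the energies are electronic, in the gas phase; the two levels differ in how the energy is computed, not in the structures: the geometries are those of B3LYP-D3(BJ)/def2-SVP. For this step the calculation gives a reaction energy of -54.8 kcal/mol at M06-2X/def2-TZVP and of -55.9 kcal/mol at ωB97M-V/def2-TZVP: the reaction energy shifts by -1.1 kcal/mol. Over 46 counted steps of this class, shifts run from -1.2 kcal/mol to -0.2 kcal/mol in eight cases of ten, with a median of -0.8 kcal/mol; this step is among those counted and lies inside that span. For a further step in this class, its reaction energy at M06-2X/def2-TZVP less 0.8 kcal/mol stands for the one at ωB97M-V/def2-TZVP, with a margin of 0.6 kcal/mol, as far as that span reaches from the median; it is the shift's spread that the margin measures: how near either level comes to the true value is another matter; a margin of more than half the median (0.6 kcal/mol on 0.8 kcal/mol) leaves the sign of the shift settled in eight cases of ten and its size open between -1.2 kcal/mol and -0.2 kcal/mol: what carries over is which way, not how far. This step by the rule: -54.8 kcal/mol less 0.8 kcal/mol comes to -55.6 kcal/mol, against -55.9 kcal/mol at ωB97M-V/def2-TZVP; the difference, 0.3 kcal/mol, is inside the margin; taken over unchanged, the value at M06-2X/def2-TZVP would lie 1.1 kcal/mol from the one at ωB97M-V/def2-TZVP.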